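`CC(=O)N(C)[C:9]1=[CH:5][C@@H:2](C)[O:1][C:6](=O)[CH2:3]1`

Groups first. C9 carries the amide nitrogen, and that nitrogen bears a methyl group and an acetyl group. C2 carries a methyl group and one hydrogen, and it is the stereocentre of the molecule. C5 has one hydrogen and no substituent. C3 is a methylene with two hydrogens. C6 is a carbonyl carbon, with its own exocyclic oxygen and a single bond to the ring oxygen O1.

The reactant, `CC(=O)N(C)C1=C[C@@H](C)OC(=O)C1`, is a six-membered ring holding one oxygen and one ring double bond. With labels it reads `CC(=O)N(C)[C:9]1=[CH:5][C@@H:2](C)[O:1][C:6](=O)[CH2:3]1`. Going round the ring from the carbon that bears the nitrogen: C9, C5, C2, O1, C6, C3, and back to C9.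

The whole change, as drawn: `CC(=O)N(C)[C:9]1=[CH:5][C@@H:2](C)[O:1][C:6](=O)[CH2:3]1>>CC(=O)N(C)[C:9](/[CH:5]=[CH:2]/C)=[CH2:3].O=[C:6]=[O:1]`.

Two ring bonds break, C3-C6 and C2-O1, and the ring comes apart into two molecules. The unit of O1, C6 and the exocyclic oxygen leaves as carbon dioxide, `O=[C:6]=[O:1]`, and O1-C6 rises to a double bond. The four carbons that remain reorganise their bonding: C3-C9 rises to a double bond, C5-C2 rises to a double bond, and C9-C5 drops to a single bond.

The product is the diene `[CH2:3]=[C:9](/[CH:5]=[CH:2]/C)N(C)C(C)=O`, with the carbon chain C3, C9, C5, C2. Now to place each group in it. C3 is the methylene end and keeps both hydrogens. The nitrogen stays on C9, an inner carbon of the diene, still with its methyl and acetyl groups. C5 is the other inner carbon and keeps its one hydrogen. C2 is the far end, still with its methyl group and its hydrogen. It is no longer a stereocentre, and its double bond is drawn in the (E) form. No bond inside the acetyl group or the methyl groups changes.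

For this reaction's class there is a card, counted over 53 reactions that we computed ourselves; as drawn, each is a retro-hetero-Diels-Alder loss of carbon dioxide from a 3,6-dihydro-2-pyranone to a diene, and each has a path that joins its two ends; all of them are computed here along the path that forms the new stereogenic double bond in the (E) form, and start from a 3,6-dihydro-2-pyranone with groups at position 6 and on the double bond. At ωB97M-V/def2-TZVP//B3LYP-D3(BJ)/def2-SVP in the gas phase, all energies are electronic; a barrier counts from the minimum at the reactant end of the path. The card's barriers have a median of 40.6 kcal/mol; eight of ten lie between 36.3 kcal/mol and 50.2 kcal/mol. With each member left out in turn, the median of the others misses its barrier by 4.9 kcal/mol on the mean and comes within two kcal/mol for 21% of them. Left out in its turn, this reaction is given 40.7 kcal/mol. The calculation gives a barrier of 33.8 kcal/mol. Among the card's barriers this one lies under the lower end of the span that holds eight of ten. The estimate came out 6.9 kcal/mol too high, a miss larger than the card's mean error of 4.9 kcal/mol. At the saddle point, C3-C6 measures 1.69 Å to 1.81 Å in eight of ten of the card's reactions, 1.74 Å by the card's estimate and 1.66 Å in the calculation; C2-O1 measures 2.20 Å to 2.26 Å in eight of ten of the card's reactions, 2.23 Å by the card's estimate and 2.25 Å in the calculation. As judged by how far its bonds have changed, the saddle point is central.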